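The structures come first: `C/[C:6](CC#N)=[S+:2]\[O-:7].COC(=O)[CH:3]=[CH2:8]>>COC(=O)[C@H:3]1[O:7][S:2][C@:6](C)(CC#N)[CH2:8]1`. C6 carries a methyl group and a cyanomethyl group, in which a methylene carbon links C6 to the cyano group. C6 is also double-bonded to S2, and S2 carries O7. Sulfur is drawn with a formal plus charge and O7 with a formal minus charge. In the other partner, C3 carries the ester group and one hydrogen, and C8 is a methylene end joined to C3 by a double bond.

Which atoms meet? The product joins C6 to C8 and O7 to C3, so two bonds form: C6-C8 and O7-C3. One partner brings a chain of three atoms, C6, S2 and O7, and the other brings two, C8 and C3. The product therefore holds a ring of five atoms: C3, O7, S2, C6 and C8.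

What happens to the double bonds? C6-S2 drops to a single bond, and C8-C3 drops to a single bond. S2 keeps C6 and O7 as neighbours, and the product as drawn bears no formal charges. The ester group, the methyl group and the cyanomethyl group take part in no bond change as drawn.

Where do the groups end up? The ester group stands on C3, the ring carbon bonded to O7. The methyl and cyanomethyl groups stand on C6, the ring carbon bonded to S2. C3 and C6 are both stereocentres in the product as drawn.

What shape does the step pass through? The whole change is one step in the calculation, and at its transition state the reacting atoms form a ring of five atoms. The shape is exo, and the ester carbonyl group is s-cis to the reacting C8-C3 double bond.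

How high is the barrier of this step?

No structure was relaxed in a solvent: each number there rests on single points at the gas-phase geometries and is set against the gas phase; energies are electronic, at B3LYP-D3(BJ)/def2-SVP, the barrier counted from the complex of the two partners; 0.5 kcal/mol or less counts as about the same. The calculation gives the step a barrier of 20.9 kcal/mol in the gas phase. In acetonitrile the conductor-like model lowers the barrier by 1.3 kcal/mol and SMD lowers it by 2.2 kcal/mol. In toluene the conductor-like model lowers the barrier by 0.6 kcal/mol and SMD lowers it by 1.1 kcal/mol. In the conductor-like model the barrier comes out 0.7 kcal/mol lower in acetonitrile than in toluene.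

By charge is meant the IAO charge. The labelled atoms are C3, C6, C8, S2 and O7 as drawn: C6-C8 and O7-C3 form at them, C6-S2 and C8-C3 drop to single bonds, and S2-O7 is drawn single on both sides. At the transition state the labelled atoms bear 0.39 e less charge, signs aside, than at the reactant end of the path. In every 100 steps computed alike whose labelled atoms bear over 0.10 e less charge, signs aside, at the transition state, acetonitrile in the conductor-like model lowers the barrier in 31, raises it in 33 and leaves it about the same in 36: this step belongs to the 31 with the lower barrier; in SMD acetonitrile lowers this step's barrier. The def2-SVP basis is too small for the bonds of oxidised sulfur. On the same geometries the more reliable ωB97M-V/def2-TZVP gives this step a gas-phase barrier of 28.6 kcal/mol.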